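In `C[C:8](C)([CH:3](C(F)(F)F)C(F)(F)F)[N+:6](C)(C)[O-:9]>>C[C:8](C)=[C:3](C(F)(F)F)C(F)(F)F.C[N:6](C)[OH:9]` one bond has to form, H3-O9, and two have to break, H3-C3 and C8-N6. The left side is one molecule with a formal positive charge on N6 and a formal negative charge on O9. N6 bears two methyl groups besides O9 and C8. C8 bears two methyl groups of its own and is bonded to C3, and C3 bears H3 and two trifluoromethyl groups. So H3 has to pass from C3 to O9, while N6 parts from C8.

The right side is two molecules, `C[C:8](C)=[C:3](C(F)(F)F)C(F)(F)F` and `C[N:6](C)[OH:9]`. In the first, C3-C8 rises to a double bond, and the two trifluoromethyl groups stay on C3. In the second, O9 carries the former H3, and N6 keeps its two methyl groups. Both N6 and O9 are neutral on this side.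

The step drawn here, read from left to right, is a Cope elimination.

Where does the number for this step come from? The saddle point and the minima on both sides were optimised at B3LYP-D3(BJ)/def2-SVP in gas phase, and every other level here is a single point on those structures. That leaves three things open. What is the barrier at each level? What lies between the two sides at each level? And how far does each barrier stand from the one at the geometry's own level?

For the energies that follow, energies are given in electronic energy at B3LYP-D3(BJ)/def2-SVP in the gas phase and a barrier is counted from the reactant at its lowest located minimum, unless something else is named.

What is the barrier where the geometry was found? The calculation gives the step a barrier of 5.6 kcal/mol in electronic energy above the reactant at its lowest located minimum at B3LYP-D3(BJ)/def2-SVP in the gas phase.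

What takes its place at the other levels? One single point on the same structures brings a barrier of 14.9 kcal/mol in electronic energy above the reactant at its lowest located minimum at M06-2X/6-31G(d)//B3LYP-D3(BJ)/def2-SVP in the gas phase. A further single point brings a barrier of 8.5 kcal/mol in electronic energy above the reactant at its lowest located minimum at PBE0-D3(BJ)/def2-TZVP//B3LYP-D3(BJ)/def2-SVP in the gas phase. The remaining one comes to a barrier of 12.8 kcal/mol in electronic energy above the reactant at its lowest located minimum at ωB97M-V/def2-TZVP//B3LYP-D3(BJ)/def2-SVP in the gas phase.

What lies between the two sides, once the reactant and each of the two product molecules are relaxed on their own? Counted that way, the step has a reaction energy of 0.6 kcal/mol in electronic energy between the separate, relaxed molecules of the two sides at B3LYP-D3(BJ)/def2-SVP in the gas phase. The single points, in the same order, start with a reaction energy of 6.0 kcal/mol in electronic energy between the separate, relaxed molecules of the two sides at M06-2X/6-31G(d)//B3LYP-D3(BJ)/def2-SVP in the gas phase. Next comes a reaction energy of -1.4 kcal/mol in electronic energy between the separate, relaxed molecules of the two sides at PBE0-D3(BJ)/def2-TZVP//B3LYP-D3(BJ)/def2-SVP in the gas phase. The series ends with a reaction energy of -0.9 kcal/mol in electronic energy between the separate, relaxed molecules of the two sides at ωB97M-V/def2-TZVP//B3LYP-D3(BJ)/def2-SVP in the gas phase.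

How far does each single-point barrier stand from the one at the geometry's own level? Taking the levels in the same order once more, set against B3LYP-D3(BJ)/def2-SVP, M06-2X/6-31G(d)//B3LYP-D3(BJ)/def2-SVP raises the barrier, counted from the reactant at its lowest located minimum, by 9.3 kcal/mol; both barriers are in electronic energy in the gas phase. Next in that order, set against B3LYP-D3(BJ)/def2-SVP, PBE0-D3(BJ)/def2-TZVP//B3LYP-D3(BJ)/def2-SVP raises the barrier, counted from the reactant at its lowest located minimum, by 2.9 kcal/mol; both barriers are in electronic energy in the gas phase. The series closes with the third of them: set against B3LYP-D3(BJ)/def2-SVP, ωB97M-V/def2-TZVP//B3LYP-D3(BJ)/def2-SVP raises the barrier, counted from the reactant at its lowest located minimum, by 7.2 kcal/mol; both barriers are in electronic energy in the gas phase.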